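What can be read off the drawing before any number is asked for? The reactant `C/[CH:8]=[C:7](/N)[O:9][C:5]#N` has a carbon-carbon double bond between C8 and C7. C8 carries a methyl group and one hydrogen. C7 carries an amino group and the oxygen O9, and O9 in turn carries the cyano carbon C5. The product `C[CH:8]([C:5]#N)[C:7](N)=[O:9]` keeps all these atoms in one molecule, but the cyano group now sits on C8, and C7 is the carbon of an amide.

Which bonds must change between the two drawings? C5-O9 breaks. C8-C5 forms. C8-C7 drops to a single bond, and C7-O9 rises to a double bond. The four atoms C5, O9, C7 and C8 make up a ring of four at the saddle point, with the cyano carbon bound on one side to the oxygen and on the other to the carbon.

What would one expect of such a saddle point from the structures alone? The forecaster reasoned that the cyano group could take up negative charge on its nitrogen, so that its bond to the oxygen should stretch at small cost. The forecaster pictured the remaining skeleton as a cation stabilised by the amino group and the oxygen. It reasoned that a polar saddle point of this kind would have the breaking bond stretched a good deal, while the forming bond would remain long. From this the forecaster concluded that the breaking bond would be the further along of the two. The forecaster thought the product to be the more stable side, and it expected this, with the polar character, to keep the barrier down.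

How long are the two bonds in fact at the saddle point? The calculation gives 1.47 Å for C5-O9 and 1.95 Å for C8-C5 at the transition state. On the breaking bond: the forecast of 1.98 Å for C5-O9 is 0.51 Å longer than the calculated value. On the forming bond: the forecast of 2.25 Å for C8-C5 is 0.30 Å longer than the calculated value.

Lengths of unlike bonds are hard to set against each other, so what else has to be known? A measure of bonding is needed, and here the charges are IAO charges and the bond orders are of Wiberg's kind, in the IAO basis, at B3LYP-D3(BJ)/def2-SVP on the data set's geometries. The calculation finds C5-O9 with a bond order of 0.80 at the transition state and C8-C5 with a bond order of 0.44. On how far each has come: C5-O9 stands at 31% of its change in bond order, and C8-C5 stands at 43% of its change in bond order. On the two changing bonds: the blind forecast that C5-O9 would be further along than C8-C5 at the transition state has the numbers leaning against it: they put C8-C5 ahead, though not by enough on every measure for a firm call. The two bonds of the skeleton can be asked about as well, and the calculation shows C8-C7 with a bond order of 1.22 at the transition state and C7-O9 with a bond order of 1.16.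

Is there a separation of charge in the ring? The calculation puts a charge of 0.21 e on C5, with a charge of -0.30 e on C8 and a charge of -0.31 e on O9.

Which side does the saddle point look like? For the forming and breaking pair, on average the two forming and breaking bonds stand at 37% of their change in bond order. By the calculation, the transition state is early.

Only now does the question of height make sense, and it needs a convention: the level is B3LYP-D3/TZVP in the gas phase and the energies are given in electronic energy, unless something else is named; a barrier is counted from the reactant as the data set optimised it on its own. The RGD1 data set reports no path followed from this saddle point at a DFT level; it assigned the saddle point to this reaction with a trained classifier; the energies, at B3LYP-D3/TZVP, are the set's own, and the bond orders and charges are ours, at B3LYP-D3(BJ)/def2-SVP on the set's geometries. The data set lists this step in the opposite direction: the side told here as the reactant is the one that it lists as the product, and the barrier told here is counted from the data set's own energies of the saddle point and of that side.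

How high is the climb? The calculation gives a barrier in electronic energy at B3LYP-D3/TZVP in the gas phase (above the reactant as the data set optimised it on its own) that comes to 41.9 kcal/mol. On the barrier: the blind forecast of 31.0 kcal/mol for the barrier in electronic energy at B3LYP-D3/TZVP in the gas phase (above the reactant as the data set optimised it on its own) lies 10.9 kcal/mol under the calculated value.

How do the two sides compare? The calculation gives a -46.1 kcal/mol reaction energy in electronic energy at B3LYP-D3/TZVP in the gas phase (between the molecules of the two sides, each as the data set optimised it on its own). And the way back? For the back reaction the calculation gives an 88.0 kcal/mol reverse barrier in electronic energy at B3LYP-D3/TZVP in the gas phase (above the product as the data set optimised it on its own).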